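Student: How high is the barrier of this step, and how far does the number differ from level to level?

Tutor: Let us start with the two molecules as drawn. The first, `Cl/[CH:5]=[CH:7]\[CH:1]=[CH2:2]`, carries a chlorine on C5, and C5 is double-bonded to C7. C7 is joined to C1, and C1 is double-bonded to C2, a methylene end. The second, `CNC(=O)[CH:6]=[CH2:9]`, has the methylamide group on C6, and C6 is double-bonded to C9, its methylene end. The product, `CNC(=O)[C@@H:6]1[CH2:2][CH:1]=[CH:7][C@H:5](Cl)[CH2:9]1`, contains a six-membered ring of C6, C2, C1, C7, C5 and C9, with C9 between the carbon that bears the chlorine and the carbon that bears the methylamide group. Two bonds form, C2-C6 and C5-C9. C1-C7 rises to a double bond, C2-C1 drops to a single bond, C7-C5 drops to a single bond and C6-C9 drops to a single bond.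

The step drawn here, read from left to right, is a Diels-Alder reaction.

At the saddle point the reacting atoms form a ring of six atoms, and the transition state is exo, with the amide carbonyl group s-cis to the reacting C6-C9 double bond. That saddle point and the minima on both sides were optimised at B3LYP-D3(BJ)/def2-SVP, and the other levels are single points on those geometries. So how high is the barrier at the level of the optimisation? What do the other levels give for this saddle point? And how large is each shift?

What follows is electronic energy at B3LYP-D3(BJ)/def2-SVP in the gas phase wherever nothing else is named, with each barrier counted from the separated molecules. For this step the calculation finds a barrier in electronic energy above the separated molecules at B3LYP-D3(BJ)/def2-SVP in the gas phase that comes to 18.3 kcal/mol. A single point with a second basis set yields a barrier in electronic energy above the separated molecules at B3LYP-D3(BJ)/6-31G(d)//B3LYP-D3(BJ)/def2-SVP in the gas phase that comes to 18.7 kcal/mol. The third level has another functional and another basis set, and there the step shows a barrier in electronic energy above the separated molecules at ωB97M-V/def2-TZVP//B3LYP-D3(BJ)/def2-SVP in the gas phase that comes to 25.5 kcal/mol.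

Now look at the two ends of the step, the separated reactants and the product. The optimisation level gives a reaction energy of -46.7 kcal/mol in electronic energy between the separate, relaxed molecules of the two sides at B3LYP-D3(BJ)/def2-SVP in the gas phase. With the second basis set, the step has a reaction energy of -46.8 kcal/mol in electronic energy between the separate, relaxed molecules of the two sides at B3LYP-D3(BJ)/6-31G(d)//B3LYP-D3(BJ)/def2-SVP in the gas phase. The third level yields a reaction energy of -46.9 kcal/mol in electronic energy between the separate, relaxed molecules of the two sides at ωB97M-V/def2-TZVP//B3LYP-D3(BJ)/def2-SVP in the gas phase.

Now back to the barrier, with the shifts taken in that same order of levels. For the second basis set, going from B3LYP-D3(BJ)/def2-SVP to B3LYP-D3(BJ)/6-31G(d)//B3LYP-D3(BJ)/def2-SVP, in electronic energy in the gas phase, moves the barrier, counted from the separated molecules, by 0.4 kcal/mol, which counts as about the same. For the third level, going from B3LYP-D3(BJ)/def2-SVP to ωB97M-V/def2-TZVP//B3LYP-D3(BJ)/def2-SVP, in electronic energy in the gas phase, raises the barrier, counted from the separated molecules, by 7.2 kcal/mol.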